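We start at the board with the step: `c1cc(-c2noc(C3CN(C(N4CCCCC4)=[O:1])C3)n2)c[c:8]([I:5])c1.[Cu:7]<-1([N:6]2CCCC2=[O:3])<-[NH:4](C)CC[NH:2]1C>>[Cu:7]<-1(<-[NH:2](CC[NH:4]1C)C)([N:6]1C(CCC1)=[O:3])([I:5])[c:8]1cc(ccc1)-c1nc(C2CN(C2)C(=[O:1])N2CCCCC2)on1`. By the drawing, Cu7-C8 and Cu7-I5 form while C8-I5 breaks. What happens here is the cleavage of an aryl-halogen bond at a neutral copper complex, an oxidative addition. One note on how we read the drawing: an arrow in the drawing is a bond whose two electrons come from the ligand. OrbMol v2 (a neural network potential) produced the geometries and energies. In the starting complex Cu7 bears dimethylethylenediamine and a deprotonated pyrrolidinone, with N6 as the ring nitrogen beside the carbonyl carbon that carries O3. Each diamine nitrogen carries a methyl group, and those nitrogens hold H2 and H4. The aryl iodide has, meta to C8, an oxadiazole ring, which holds an azetidine ring whose nitrogen belongs to a urea with O1 as its carbonyl oxygen and a piperidine ring on its other nitrogen. At the start the two drawn molecules make up one complex, and at the start the aryl halide lies beside the complex and is not bound to Cu7, so the barrier holds its whole approach. The complex was taken as a singlet throughout.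

The forecaster had the structures, the type of step, the method and a remark on the start, and no number. The forecaster took Cu7 for an electron-rich centre, held by the anionic amidate nitrogen N6 and the neutral diamine, and able to push charge into the antibonding orbital of C8-I5. The forecaster judged the oxadiazole on the ring a mild help at most, mistakenly taking it to be weakly conjugated with C8, when from the meta position its effect there is essentially inductive. The amine hydrogens H2 and H4 were thought to reach O1 or O3 while dispersion kept the aryl iodide alongside the complex, a snug start whose contacts the step had to partly give up, and that raised the expected barrier. The forecaster pictured a concerted three-centre insertion with Cu7 reaching over C8 and I5, the new bond to C8 almost formed and C8-I5 well stretched, a late geometry for an uphill step. The forecaster expected the end to be a crowded copper species with a strong aryl bond and a weakly held iodide, poorly stabilised by these donors, clearly above the start yet well below the saddle point. With nothing around the complex to help the charge separation, the forecaster committed to a tall barrier and a moderately uphill step.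

Now we put up what the calculation finds. How far has C8-I5 stretched along the way? C8-I5 runs from 2.08 Å at the start to 2.40 Å at the saddle point and to 2.83 Å at the end. The guess of 2.38 Å for C8-I5 in the transition state ended up 0.02 Å too short. And how does Cu7 come onto the ring carbon and the iodine? At the transition state Cu7-C8 is 2.06 Å, at the end 1.92 Å, and Cu7-I5 moves from 2.54 Å in the transition state to 2.48 Å at the end. The guess for Cu7-C8 at the saddle point, 1.98 Å, ended up 0.08 Å too short. We sketch the shape around the metal next. At the saddle point the angle C8-Cu7-I5 is 62°, at the end 79°, and the angle N6-Cu7-C8 goes from 98° at the saddle point to 90° at the end. Cu7-N6 runs from 2.01 Å at the saddle point to 2.00 Å at the end. The amine hydrogens get a line of their own on the board. The distance H2···O3 goes from 2.2 Å at the start to 1.8 Å at the saddle and to 1.7 Å at the end, and the distance H4···O1 is 2.0 Å at the start, 2.1 Å at the saddle and 2.1 Å at the end.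

We turn to the energy column. OrbMol v2 approximates ωB97M-V/def2-TZVPD, and a small network trained at this level on similar steps corrected its electronic energies. We write the heights beside the geometries. Gas-phase electronic energy is meant, measured from the starting form, save where noted. The step passes through a saddle point 16.0 kcal/mol above the start in electronic energy. A single arrangement and conformer of the partners was followed, and a lower one may exist. The forecast of 27.0 kcal/mol for the barrier in electronic energy proved 11.0 kcal/mol too high. The end lies 13.6 kcal/mol above the start in electronic energy, and the guess for the end minus the start in electronic energy, 10.0 kcal/mol, turned out 3.6 kcal/mol too low. That leaves 2.4 kcal/mol in electronic energy for the reverse step. One barrier of the step, forward or back, is near the error of the method. Thermal terms stem from the uncorrected potential. We finish the board with a free energy barrier of 17.5 kcal/mol at 298 K and one atmosphere (low modes after Grimme). In free energy at 298 K, the end minus the start is 14.2 kcal/mol. Copper holds one nitrogen of the chelating ligand only loosely at the end of this step.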